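`CC(C)(C)O[C:6](=[CH2:8])[CH2:9][Se@@:3](C)=[O:1]>>CC(C)(C)O[C:6]([CH2:8][O:1][Se:3]C)=[CH2:9]`

`C[Se@:3]([CH2:9][C:6](c1cccc(Cl)c1)=[CH2:8])=[O:1]>>C[Se:3][O:1][CH2:8][C:6](c1cccc(Cl)c1)=[CH2:9]`

One class holds both reactions shown: taken from left to right as drawn, either one is a [2,3]-sigmatropic rearrangement of an allylic sulfoxide or selenoxide (the Mislow-Evans type).

What stays the same in the tert-butoxy member and the 3-chlorophenyl member is the reacting chain O1, Se3, C9, C6, C8, with a methyl group on Se3. On the left-hand side of each reaction, O1 is double-bonded to Se3, Se3 is bonded to the methylene carbon C9, and C9 is bonded to C6, which has a double bond to the terminal methylene carbon C8. On the right-hand side, the methyl group is on Se3, Se3 on O1, O1 on C8, C8 on C6, and C6 is double-bonded to C9, now the terminal methylene carbon. The right-hand side has the new bond C8-O1, and C9-Se3 is lost. C6-C9 rises to a double bond, C8-C6 drops to a single bond, and Se3-O1 drops to a single bond.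

The one group that is changed stands on C6 on both sides: a tert-butoxy group, bound through its oxygen, in the tert-butoxy member, and a 3-chlorophenyl group, bound through a ring carbon, in the 3-chlorophenyl member. C6 is an atom whose bonds change, and it lies next to C8 and C9, the carbons of the new bond and the lost one. The chlorine on the ring and the three methyl groups of the tert-butoxy group lie further off.

Both reaction energies are defined alike: the difference between the reactant and the product, each at its lowest located minimum, with the left-hand side subtracted; lower means more negative or less positive, and a lower member is named only where the two differ by more than 1.0 kcal/mol; the same structures, those optimised at B3LYP-D3(BJ)/def2-SVP, are used at both levels; the reaction energies compared are electronic ones, for the gas phase.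

At B3LYP-D3(BJ)/def2-SVP the reaction energy of the tert-butoxy member is -16.8 kcal/mol and that of the 3-chlorophenyl member -18.1 kcal/mol: the 3-chlorophenyl member is lower in reaction energy by 1.3 kcal/mol.

At B3LYP-D3(BJ)/def2-TZVP, -10.1 kcal/mol is computed as the reaction energy of the tert-butoxy member, -10.8 kcal/mol as that of the 3-chlorophenyl member: a difference of 0.7 kcal/mol, too close to call.

The difference, the 3-chlorophenyl member's reaction energy less the tert-butoxy member's, is what a formal exchange would cost or give: the 3-chlorophenyl member's reaction forwards together with the tert-butoxy member's backwards.

Putting B3LYP-D3(BJ)/def2-TZVP in place of B3LYP-D3(BJ)/def2-SVP shifts the tert-butoxy member's reaction energy by +6.7 kcal/mol and the 3-chlorophenyl member's by +7.3 kcal/mol; with its sign, the difference is -1.3 kcal/mol before and -0.7 kcal/mol after the change, 0.6 kcal/mol apart.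

For this class the count runs over 155 pairs, which draw on 130 reactions: the median shift of a reaction energy is 11.9 kcal/mol in size, the median change of a difference 0.5 kcal/mol; eight in ten differences change by 1.0 kcal/mol or less; of 103 pairs with a lower member at B3LYP-D3(BJ)/def2-SVP, that member is still the lower at B3LYP-D3(BJ)/def2-TZVP in 83, the other one in 1, and the call is too close in 19; the pairs counted for the class include this pair.

In the case of one more pair from this class, no correction is applied: the difference at B3LYP-D3(BJ)/def2-SVP is taken over at B3LYP-D3(BJ)/def2-TZVP, and eight times out of ten that misses by 1.0 kcal/mol or less; of the 103 ranked pairs the ranking survives in 83; single reaction energies are shifted at least twice as much, 11.9 kcal/mol against 0.5 kcal/mol in the median; the 1.0 kcal/mol reflects how the differences scatter, not how accurate either level is.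

The rule, applied to this pair, misses by 0.6 kcal/mol, within the 1.0 kcal/mol allowed; at B3LYP-D3(BJ)/def2-SVP the lower reaction energy belongs to the 3-chlorophenyl member; at B3LYP-D3(BJ)/def2-TZVP the call is too close.

How often such an estimate holds was counted on some computed cases of the class; for further cases it may hold less often.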